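`COc1ccc(/[N:1]=[CH:6]/[C:5](C)=[N+:9]=[N-:7])cc1`

A: N1 carries a para-methoxyphenyl ring, C6 carries one hydrogen, and C5 carries a methyl group and the diazo unit: `COc1ccc(/[N:1]=[CH:6]/[C:5](C)=[N+:9]=[N-:7])cc1>>COc1ccc(-[n:1]2[cH:6][c:5](C)[n:9][n:7]2)cc1`.

B: Which bonds have to change?

A: N1-N7 forms. The product carries a five-membered ring with three nitrogens and two carbons. The para-methoxyphenyl ring stays on N1 and the methyl group stays on C5.

A: The step drawn here, read from left to right, is a ring closure of an alpha-diazoimine to a 1,2,3-triazole.

B: What would one expect from those structures?

A: The forecaster pictured the lone pair of N1 attacking the electrophilic nitrogen N7. It expected the methoxy group to raise the nucleophilicity of N1 and so to lower the barrier. It reasoned that the chain would need a cheap torsional adjustment to bring N1 toward N7.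

B: And the energy of the product?

A: The forecaster expected a downhill step because a diazo group high in energy would turn into an aromatic triazole. The step should also gain a new sigma bond.

B: How high is the barrier?

A: What follows is electronic energy at ωB97M-V/def2-TZVP on geometries from B3LYP-D3(BJ)/def2-SVP in the gas phase wherever nothing else is named, with each barrier counted from the minimum at the reactant end of the path. The calculation finds a barrier in electronic energy above the minimum at the reactant end of the path at ωB97M-V/def2-TZVP//B3LYP-D3(BJ)/def2-SVP in the gas phase that comes to 8.8 kcal/mol.

B: And the forecast?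

A: The blind forecast of 14.0 kcal/mol for the barrier in electronic energy above the minimum at the reactant end of the path at ωB97M-V/def2-TZVP//B3LYP-D3(BJ)/def2-SVP in the gas phase lies 5.2 kcal/mol over the calculated value.

B: Now the kinds of energy, starting from that bare electronic value. What comes with zero-point energy?

A: The path has a barrier in electronic energy with zero-point energy above the minimum at the reactant end of the path at ωB97M-V/def2-TZVP//B3LYP-D3(BJ)/def2-SVP in the gas phase that comes to 8.5 kcal/mol.

B: Enthalpy next?

A: Here the climb comes out as a barrier in enthalpy above the minimum at the reactant end of the path at ωB97M-V/def2-TZVP//B3LYP-D3(BJ)/def2-SVP in the gas phase that comes to 8.0 kcal/mol.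

B: What is the free energy of activation?

A: The free energy of activation is the difference in free energy between the saddle point and the reactant minimum, the quantity that enters a rate constant. The first form of it is a barrier in free energy (harmonic, 1 atm) above the minimum at the reactant end of the path at ωB97M-V/def2-TZVP//B3LYP-D3(BJ)/def2-SVP in the gas phase that comes to 9.0 kcal/mol.

B: And the low modes?

A: Their treatment gives a barrier in free energy (low modes after Grimme, 1 atm) above the minimum at the reactant end of the path at ωB97M-V/def2-TZVP//B3LYP-D3(BJ)/def2-SVP in the gas phase that comes to 9.1 kcal/mol.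

B: The standard state?

A: Changing it leaves a barrier in free energy (harmonic, 1 M) above the minimum at the reactant end of the path at ωB97M-V/def2-TZVP//B3LYP-D3(BJ)/def2-SVP in the gas phase that comes to 9.0 kcal/mol and a barrier in free energy (low modes after Grimme, 1 M) above the minimum at the reactant end of the path at ωB97M-V/def2-TZVP//B3LYP-D3(BJ)/def2-SVP in the gas phase that comes to 9.1 kcal/mol.

B: Now keep the geometries and change the level.

A: The barrier in electronic energy above the minimum at the reactant end of the path in the gas phase, always with the saddle point and the minima on both sides as optimised at B3LYP-D3(BJ)/def2-SVP, comes to 6.6 kcal/mol at B3LYP-D3(BJ)/def2-SVP, 6.4 kcal/mol at B3LYP-D3(BJ)/6-31G(d), 9.6 kcal/mol at M06-2X/6-31G(d), 7.9 kcal/mol at PBE0-D3(BJ)/def2-TZVP and 8.8 kcal/mol at ωB97M-V/def2-TZVP.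

B: How does each stand against the level of the geometry?

A: Going from B3LYP-D3(BJ)/def2-SVP to B3LYP-D3(BJ)/6-31G(d)//B3LYP-D3(BJ)/def2-SVP, in electronic energy in the gas phase, moves the barrier, counted from the minimum at the reactant end of the path, by 0.2 kcal/mol, which counts as about the same. Going from B3LYP-D3(BJ)/def2-SVP to M06-2X/6-31G(d)//B3LYP-D3(BJ)/def2-SVP, in electronic energy in the gas phase, raises the barrier, counted from the minimum at the reactant end of the path, by 3.1 kcal/mol. Going from B3LYP-D3(BJ)/def2-SVP to PBE0-D3(BJ)/def2-TZVP//B3LYP-D3(BJ)/def2-SVP, in electronic energy in the gas phase, raises the barrier, counted from the minimum at the reactant end of the path, by 1.3 kcal/mol.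

B: Where does the step lead?

A: The path ends with a reaction energy in electronic energy between the minima at the two ends of the path at B3LYP-D3(BJ)/def2-SVP in the gas phase that comes to -21.7 kcal/mol. The step also has a reaction energy in electronic energy between the minima at the two ends of the path at ωB97M-V/def2-TZVP//B3LYP-D3(BJ)/def2-SVP in the gas phase that comes to -27.0 kcal/mol. The blind forecast of -35.0 kcal/mol for the reaction energy in electronic energy between the minima at the two ends of the path at ωB97M-V/def2-TZVP//B3LYP-D3(BJ)/def2-SVP in the gas phase lies 8.0 kcal/mol under the calculated value.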